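Student: How high is the barrier when this fluorinated diene meets the thiophene aldehyde, and what does the transition state look like?

Tutor: Let me begin with somebody who saw only the drawn structures. The forecaster thought at once of a cycloaddition in which the four diene carbons would join the carbonyl group in one concerted step. The forecaster reasoned that an aldehyde should be a reluctant two-atom component when nothing activates it. In the forecaster's view the thiophene ring on the carbonyl carbon would dampen its electrophilic character. The forecaster judged that the fluorine would do nothing much to speed things up, and it reasoned, probably mistakenly, that the way the ends pair up would bring no helpful polar match (as a weak π donor, fluorine should in fact make the diene end that joins the carbonyl carbon the more nucleophilic one). A high barrier was therefore expected. On the geometry, the forecaster argued that the carbon-carbon bond should be the more advanced of the two new bonds at the transition state. The forecaster assumed that the bond to oxygen would trail and should still be noticeably longer there. A high barrier, good progress on one bond and a long distance in the other led to an expected transition state of central character.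

Now the molecules themselves, read carefully. To fix names, partner A is `[CH2:1]=[CH:9][C:2](=[CH2:4])F`, which bears C1, C2, C4 and C9, and partner B is `[O:5]=[CH:3]c1cccs1`, which bears C3 and O5. The whole change is `F[C:2]([CH:9]=[CH2:1])=[CH2:4].c1csc([CH:3]=[O:5])c1>>F[C:2]1=[CH:9][CH2:1][O:5][C@@H:3](c2cccs2)[CH2:4]1`. Two bonds form: C4-C3 forms between a methylene end of the diene and the carbonyl carbon, and C1-O5 forms between the other methylene end and the oxygen. Inside the diene, C2-C9 rises to a double bond, so the fluorine on C2 ends up on the remaining alkene of the product. C4-C2 drops to a single bond, and C9-C1 drops to a single bond as well. C3-O5 drops to a single bond too. The product `F[C:2]1=[CH:9][CH2:1][O:5][C@@H:3](c2cccs2)[CH2:4]1` is a six-membered ring holding one oxygen, with the thienyl group on C3. At the saddle point the reacting atoms form a ring of six, in the endo shape.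

The distances come next. In the optimised saddle point we find C4-C3 at 2.09 Å at the transition state. On that carbon-carbon distance, the forecast of 2.05 Å for C4-C3 came out 0.04 Å too short, which counts as a hit. The other new contact appears as C1-O5 at 1.94 Å. The forecast of 2.30 Å for C1-O5 came out 0.36 Å too long.

How far has the bonding come at that point? One convention is needed here: the charges are IAO charges and the bond orders are of Wiberg's kind, in the IAO basis, at B3LYP-D3(BJ)/def2-SVP. By that measure, the bond order of C4-C3 at the transition state, 0.45, and that of C1-O5, 0.42, are about the same. Counted as progress, on average the two forming bonds stand at 44% of their change in bond order at the transition state, and the calculation assigns a synchronicity of 0.97 at the transition state. Following the path through the saddle point, along the path C4-C3 and C1-O5 change together. As for where the saddle point lies between the two sides, the blind forecast that the transition state would be central holds: the saddle point is central.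

Some charge moves between the two molecules as well: partner A has given up 0.18 e of charge at the transition state.

Finally your question about the height. For the energies, barriers are counted from the separated molecules; unless something else is named they are given in electronic energy, in the gas phase, at ωB97M-V/def2-TZVP//B3LYP-D3(BJ)/def2-SVP. The product side lies at a -22.8 kcal/mol reaction energy in electronic energy between the separate, relaxed molecules of the two sides at ωB97M-V/def2-TZVP//B3LYP-D3(BJ)/def2-SVP in the gas phase. The climb to the saddle point comes out as a barrier in electronic energy above the separated molecules at ωB97M-V/def2-TZVP//B3LYP-D3(BJ)/def2-SVP in the gas phase that comes to 25.4 kcal/mol. Against that number, the blind forecast of 30.0 kcal/mol for the barrier in electronic energy above the separated molecules at ωB97M-V/def2-TZVP//B3LYP-D3(BJ)/def2-SVP in the gas phase came out 4.6 kcal/mol too high.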